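`Brc1ccc([C:8]#[C:1][CH2:5][B:9]2OCCO2)cc1.[CH2:4]=[O:7]`

Exam question: follow this step from the reactant end of its path to the product end, and state where its transition state lies and how its bonds change relative to one another.

The bonds change in a ring of six atoms: C8, C1, C5, B9, O7 and C4. The reaction as drawn is `Brc1ccc([C:8]#[C:1][CH2:5][B:9]2OCCO2)cc1.[CH2:4]=[O:7]>>Brc1ccc([C:8](=[C:1]=[CH2:5])[CH2:4][O:7][B:9]2OCCO2)cc1`. Two molecules stand on the left. In the first, C8 and C1 are the two carbons of the triple bond. C8 carries the benzene ring with its bromine, C1 carries the methylene carbon C5, and C5 carries the boron atom B9. B9 is also bonded to two oxygens, and these belong to a ring of five atoms with it. In the second molecule, C4 and O7 are the carbon and the oxygen of the carbonyl group.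

The step drawn here, read from left to right, is a propargylboration of an aldehyde, in which the far end of the triple bond takes the carbonyl carbon over a ring of six.

One molecule stands on the right. Two bonds form, C8-C4 and B9-O7, and one bond breaks, C5-B9. C1-C5 rises to a double bond, and O7-C4 drops to a single bond. C8-C1, a triple bond on the left, is a double bond on the right, and C8, C1 and C5 now form a chain of two adjacent double bonds. Two matters are open: the place of the transition state and the sequence of the bond changes.

Bond orders are Wiberg bond orders in the IAO basis. The level is B3LYP-D3(BJ)/def2-SVP in the gas phase, the energies are given in electronic energy and a barrier is counted from the complex of the two partners, unless something else is named.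

The bonds to watch along the path are C8-C4, B9-O7 and C5-B9. 49% into the stretch of the path in which the bonds change, the electronic energy at B3LYP-D3(BJ)/def2-SVP in the gas phase stands at 8.6 kcal/mol above the complex of the two partners; C8-C4 is 2.38 Å long (bond order 0.18), B9-O7 is 1.59 Å long (0.63), C5-B9 is 1.69 Å long (0.74).

Where does the transition state lie? The transition state comes at 59% of the stretch of the path in which the bonds change. How high does it stand? The calculation gives a barrier of 9.2 kcal/mol at B3LYP-D3(BJ)/def2-SVP in the gas phase, in electronic energy, above the complex of the two partners. Beside it stands a barrier of 10.9 kcal/mol at ωB97M-V/def2-TZVP//B3LYP-D3(BJ)/def2-SVP in the gas phase, in electronic energy, above the complex of the two partners.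

How far along are the three bonds at that saddle point? Early or late is judged here by the bond orders: on average the three forming and breaking bonds have come 42% of their way at the transition state (early under 40%, late over 60%), which makes it central; the place on the way, in per cent of the stretch, is a second measure. Which of them has moved ahead there? At the transition state, C8-C4 is less advanced than B9-O7, and at the transition state, B9-O7 is further along than C5-B9.

Do the bonds change together or one after the other? Along the path B9-O7 changes before C8-C4, and along the path C8-C4 and C5-B9 change together. Along the path the bonds change in one stage.

The bond to look at next is C5-B9, the one that breaks. 99% into the stretch of the path in which the bonds change, the electronic energy at B3LYP-D3(BJ)/def2-SVP in the gas phase stands at 18.0 kcal/mol below the complex of the two partners; C8-C4 is 1.56 Å long (bond order 0.92), B9-O7 is 1.36 Å long (1.09), C5-B9 is 2.44 Å long (0.08). The path goes on beyond the point at 99% of that stretch: the energy there is still 19.5 kcal/mol above the minimum at the product end of the path. The step has a -37.5 kcal/mol reaction energy at B3LYP-D3(BJ)/def2-SVP in the gas phase, in electronic energy, between the minima at the two ends of the path.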